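Which bonds, named by their atom labels, have to be made and broken in `Cl[C:2]#[N+:1][O-:6].FC(F)[C:3](C(F)(F)F)=[O:8]>>FC(F)[C@:3]1(C(F)(F)F)[O:6][N:1]=[C:2](Cl)[O:8]1`?

As drawn, from left to right, this step is a 1,3-dipolar cycloaddition of a nitrile oxide to a carbonyl group.

The two bonds to make are C2-O8 and O6-C3. Nothing has to be broken outright; what goes is multiple bonding at two places. C2-N1 is a triple bond in the nitrile oxide and a double bond in the product, and O8-C3 drops to a single bond. One reactant is a chlorinated nitrile oxide, with the chlorine on C2, the formal positive charge on N1 and the formal negative charge on O6. The other is a ketone: its carbonyl carbon C3 carries a difluoromethyl group and a trifluoromethyl group, and O8 is its carbonyl oxygen. The product is a ring of five atoms, in the sequence C3, O6, N1, C2, O8. C3 now carries both ring oxygens alongside its two fluorinated groups, and the product is drawn with one defined configuration at this centre. Neither formal charge remains in the product.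

By reaction energy is meant the difference between the separate, relaxed molecules of the two sides; the geometries come from B3LYP-D3(BJ)/def2-SVP and stay the same at both levels; all energies are electronic energies in the gas phase. This step's reaction energy is -45.0 kcal/mol at B3LYP-D3(BJ)/def2-SVP and -52.7 kcal/mol at ωB97M-V/def2-TZVP: the reaction energy shifts by -7.7 kcal/mol. Within the class, over 73 counted steps, the shift has its median at -7.9 kcal/mol; -9.0 kcal/mol to -6.8 kcal/mol holds eight of ten; among those counted, this step lies inside that span. On a further step of the class, the reaction energy at ωB97M-V/def2-TZVP is estimated as the one at B3LYP-D3(BJ)/def2-SVP less 7.9 kcal/mol, usually to within 1.1 kcal/mol, that span's farthest reach from its median; what the margin covers is the shift's spread among the counted steps, not the error of either level. Applied to this step, the rule turns -45.0 kcal/mol into -52.9 kcal/mol (less 7.9 kcal/mol); the value computed at ωB97M-V/def2-TZVP is -52.7 kcal/mol, 0.2 kcal/mol away, inside the margin.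

How often such an estimate holds was counted on some computed cases of the class; for further cases it may hold less often.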